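`[CoH:6]<-1(<-[C-]#[O+])(<-[P:4](c2ccccc2)(c2ccccc2)c2ccccc2)(<-[CH2:2]=[CH:5]1C[C@]1(C(=O)S[C@H](C1=O)C)C)<-[C-:3]#[O+]`

A: The organic partner is a terminal alkene, C2-C5, held side-on by Co6, with a methylene link from C5 to a five-membered ring that holds a thioester, a ketone and methyl groups.

B: Here is the step: `[CoH:6]<-1(<-[C-]#[O+])(<-[P:4](c2ccccc2)(c2ccccc2)c2ccccc2)(<-[CH2:2]=[CH:5]1C[C@]1(C(=O)S[C@H](C1=O)C)C)<-[C-:3]#[O+]>>[Co:6](<-[C-]#[O+])([C@H:5]([CH3:2])C[C@@]1(C(=O)[C@@H](SC1=O)C)C)(<-[P:4](c1ccccc1)(c1ccccc1)c1ccccc1)<-[C-:3]#[O+]`

A: What happens here is a hydride shift from cobalt to the end carbon of a bound alkene.

B: In the drawn product C5 is bonded to Co6, and C2 has become the methyl end of the chain. What else sits on the metal besides H6 and the alkene?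

A: At the start Co6 carries triphenylphosphine and two carbon monoxide ligands.

B: Both geometries and energies stem from a neural network potential named OrbMol v2; OrbMol v2 aims to copy ωB97M-V/def2-TZVPD, and a small network taught at that level on like steps corrected energies and geometries alike.

A: Which contacts change along the way?

B: C2-H6 forms while Co6-H6 and Co6-C2 turn into an agostic contact.

A: The drawing gives no placement around Co6. How does the alkene lie relative to H6?

B: The alkene starts lined up with the bond from Co6 to H6.

A: And where does the phosphorus ligand stand in both forms?

B: At the start P4 stands opposite H6 on Co6, and at the end it still stands opposite H6.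

A: Does the product form hold anything the drawing leaves out?

B: At the end H6 and C2 are held by Co6 in an agostic contact that is not drawn.

A: Which spin state applies?

B: The complex was computed as a singlet throughout.

A: Let us walk the shape, starting with the new bond to hydrogen. How long is it?

B: C2-H6 runs from 1.61 Å at the saddle point to 1.26 Å in the product form.

A: And the bond that H6 has to the metal?

B: Co6-H6 reads 1.49 Å at the saddle point, against 1.47 Å in the reactant form and 1.59 Å in the product form.

A: What about the end carbon on cobalt?

B: In the reactant form Co6-C2 is 2.20 Å, at the saddle point 2.12 Å, in the product form 2.13 Å.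

A: And the inner alkene carbon on cobalt?

B: Co6-C5 is 2.10 Å at the saddle and 2.01 Å in the product form.

A: How does the alkene link itself read?

B: In the reactant form C5-C2 is 1.36 Å, at the saddle point 1.40 Å, in the product form 1.45 Å.

A: What do the phosphine and the carbonyl ligand do?

B: In the reactant form Co6-P4 is 2.20 Å, at the transition state 2.18 Å, in the product form 2.15 Å, and in the reactant form Co6-C3 is 1.77 Å, at the transition state 1.79 Å, in the product form 1.81 Å.

A: Then the energies?

B: Numbers mean gas-phase electronic energy, measured from the starting form.

A: The step takes a climb of 2.3 kcal/mol to the saddle point.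

B: The path began from one initial conformer.

A: How do the two ends compare?

B: The end minus the start comes to 0.1 kcal/mol, and the two count as level.

A: One barrier of the step, forward or back, lies near the error of the method.

B: Zero-point energy is missing from the electronic energies, and a hydrogen moves in this step.

A: Forms with the ligands rearranged were not computed.

B: No other reactive group of the molecule was examined. The calculation did not choose which carbon ends on cobalt; the drawing set it.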